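How far does the barrier of the step `Clc1ccc([N:3]=[N+:7]=[N-:5])cc1.CN(C)[CH:8]=[CH2:9]>>CN(C)[C@H:8]1[N:3](c2ccc(Cl)cc2)[N:7]=[N:5][CH2:9]1` differ from level to level when one set of structures serves them all?

Two bonds have to be made, N3-C8 and N5-C9, and the drawing shows none broken outright. N3 is the azide nitrogen that carries the chlorophenyl ring, and N5 is the terminal azide nitrogen. C8 is the alkene carbon that carries the dimethylamino group, and C9 is the methylene end. N7 stands between N3 and N5. N3-N7 drops to a single bond, and C8-C9 drops to a single bond. The product holds a ring of five atoms, C8, N3, N7, N5 and C9, with a double bond between N7 and N5. The step drawn here, read from left to right, is a 1,3-dipolar cycloaddition of an azide to an alkene.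

At the saddle point the reacting atoms form a ring of five atoms. This saddle point and the minima on both sides were optimised at B3LYP-D3(BJ)/def2-SVP, and each other level is a single point on those geometries. What does each single point do to the barrier, and how high is the barrier at each level? The level is B3LYP-D3(BJ)/def2-SVP in the gas phase, the energies are given in electronic energy and a barrier is counted from the separated molecules, unless something else is named.

Take the shifts in turn. For the first single point, from B3LYP-D3(BJ)/def2-SVP to B3LYP/6-31G(d)//B3LYP-D3(BJ)/def2-SVP the barrier, counted from the separated molecules, rises by 4.1 kcal/mol; both barriers are in electronic energy in the gas phase. For the second single point, from B3LYP-D3(BJ)/def2-SVP to M06-2X/def2-TZVP//B3LYP-D3(BJ)/def2-SVP the barrier, counted from the separated molecules, rises by 8.8 kcal/mol; both barriers are in electronic energy in the gas phase.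

Now the barriers themselves. In the calculation, the level of the optimisation gives the step a barrier of 6.4 kcal/mol above the separated molecules, in electronic energy at B3LYP-D3(BJ)/def2-SVP in the gas phase. The first single point gives a barrier of 10.5 kcal/mol above the separated molecules, in electronic energy at B3LYP/6-31G(d)//B3LYP-D3(BJ)/def2-SVP in the gas phase. The computed value from the second single point is a barrier of 15.2 kcal/mol above the separated molecules, in electronic energy at M06-2X/def2-TZVP//B3LYP-D3(BJ)/def2-SVP in the gas phase.

There remains the energy between the two sides of the drawn reaction, the azide and the alkene on the left and the ring on the right. What is it at each level? The level of the optimisation gives a -25.2 kcal/mol reaction energy between the separate, relaxed molecules of the two sides, in electronic energy at B3LYP-D3(BJ)/def2-SVP in the gas phase. The first single point yields a -19.9 kcal/mol reaction energy between the separate, relaxed molecules of the two sides, in electronic energy at B3LYP/6-31G(d)//B3LYP-D3(BJ)/def2-SVP in the gas phase. The second single point yields a -25.3 kcal/mol reaction energy between the separate, relaxed molecules of the two sides, in electronic energy at M06-2X/def2-TZVP//B3LYP-D3(BJ)/def2-SVP in the gas phase.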